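`N#C[C:7]#[N+:8][O-:6].COC[CH:3]=[S:9]`

Change the group on C3, and what happens to the barrier, to the reaction energy and to the two new bonds? Let us work through it from the drawing, with the methoxymethyl case as our example: `N#C[C:7]#[N+:8][O-:6].COC[CH:3]=[S:9]>>COC[C@@H:3]1[O:6][N:8]=[C:7](C#N)[S:9]1`.

Look at the left side. You have `N#C[C:7]#[N+:8][O-:6]`, a chain of O6, N8 and C7 with a cyano group on C7, and you have a partner with a carbon-sulfur double bond between C3 and S9. Which bonds must form? Two of them: C7-S9 and O6-C3. The product then has a five-membered ring that holds C3, O6, N8, C7 and S9, and S9-C3 drops to a single bond while C7-N8 drops from a triple to a double bond. At the transition state, the reacting atoms form a ring of five atoms. All four members share this scheme.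

What differs between them? Only the group on C3, and C3 is itself one of the reacting atoms. Here are the four partners, in turn methoxymethyl, oxazol-2-yl, ethyl and methyl: `COC[CH:3]=[S:9]`, `[S:9]=[CH:3]c1ncco1`, `CC[CH:3]=[S:9]` and `C[CH:3]=[S:9]`. How can you sort them? Look at the atom attached to C3. In the methoxymethyl, ethyl and methyl members, it is an open-chain carbon with single bonds alone. In the oxazol-2-yl member, it is a ring carbon that stands between the ring's oxygen and its nitrogen.

Take the climb to the transition state now. Energies are given in electronic energy at ωB97M-V/def2-TZVP//B3LYP-D3(BJ)/def2-SVP in the gas phase and a barrier is counted from the separated molecules, unless something else is named. How high is it for each partner? You find the four members in rising order of the barrier in electronic energy above the separated molecules at ωB97M-V/def2-TZVP//B3LYP-D3(BJ)/def2-SVP in the gas phase: the ethyl member, 5.7 kcal/mol, and the methyl member, 5.8 kcal/mol, and the methoxymethyl member, 5.9 kcal/mol, and the oxazol-2-yl member, 6.4 kcal/mol, about the same. Across the series you have a range of 0.7 kcal/mol between the lowest and the highest value of the barrier in electronic energy above the separated molecules at ωB97M-V/def2-TZVP//B3LYP-D3(BJ)/def2-SVP in the gas phase in the series. Beside that stands a range of 0.5 kcal/mol between the lowest and the highest value of the barrier in electronic energy above the separated molecules at B3LYP-D3(BJ)/def2-SVP in the gas phase in the series.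

Does the reaction energy go along with the barrier? Go through the partners in turn, and keep the order of the barriers in view. The calculation gives a reaction energy for the methoxymethyl member of -50.5 kcal/mol in electronic energy between the separate, relaxed molecules of the two sides at ωB97M-V/def2-TZVP//B3LYP-D3(BJ)/def2-SVP in the gas phase. For the ring-bearing partner you get a reaction energy for the oxazol-2-yl member of -44.3 kcal/mol in electronic energy between the separate, relaxed molecules of the two sides at ωB97M-V/def2-TZVP//B3LYP-D3(BJ)/def2-SVP in the gas phase. The ethyl partner comes with a reaction energy for the ethyl member of -49.9 kcal/mol in electronic energy between the separate, relaxed molecules of the two sides at ωB97M-V/def2-TZVP//B3LYP-D3(BJ)/def2-SVP in the gas phase. With the methyl group you have a reaction energy for the methyl member of -49.2 kcal/mol in electronic energy between the separate, relaxed molecules of the two sides at ωB97M-V/def2-TZVP//B3LYP-D3(BJ)/def2-SVP in the gas phase.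

Now look at the transition state itself. The bond orders are of Wiberg's kind, in the IAO basis, at B3LYP-D3(BJ)/def2-SVP. Where on the path does it sit? The transition state is early in all four members.

How long are the two contacts that become the new bonds? On the sulfur side, in rising order of the length of C7-S9 at the transition state: the oxazol-2-yl member, 2.36 Å; the ethyl member, 2.45 Å, and the methoxymethyl member, 2.45 Å, and the methyl member, 2.45 Å, about the same. On the oxygen side, in rising order of the length of O6-C3 at the transition state: the methyl member, 2.39 Å, and the methoxymethyl member, 2.41 Å, and the ethyl member, 2.42 Å, about the same; the oxazol-2-yl member, 2.55 Å.

And how far has each new bond come toward the product? Begin with the open-chain partners. C7-S9 has covered 26% of the way to its product bond order at the transition state of the methoxymethyl member, and O6-C3 has covered 20% of the way to its product bond order. For the ethyl partner, C7-S9 has covered 25% of the way to its product bond order at the transition state of the ethyl member, and O6-C3 has covered 19% of the way to its product bond order. For the methyl partner, C7-S9 has covered 26% of the way to its product bond order at the transition state of the methyl member, and O6-C3 has covered 20% of the way to its product bond order. Now turn to the partner with the ring on C3. C7-S9 has covered 30% of the way to its product bond order at the transition state of the oxazol-2-yl member, and O6-C3 has covered 15% of the way to its product bond order. Read that pair again: at the transition state of the oxazol-2-yl member, C7-S9 is further along than O6-C3.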